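Hydrogen is the sole substituent at both ends of one reactant, and a pyridine ring stands at one end of the triple bond of the other: `[CH:1]#[N+:8][NH-:6].c1cncc([C:5]#[CH:9])c1>>c1cncc(-[c:5]2[cH:1][n:8][nH:6][cH:9]2)c1`. The step drawn here, read from left to right, is a 1,3-dipolar cycloaddition of a nitrile imine to an alkyne. The left-hand reactant `[CH:1]#[N+:8][NH-:6]` is the unsubstituted nitrile imine, a chain of three heavy atoms in which C1 is joined to N8 by a triple bond and N8 is joined to N6 by a single bond. C1 and N6 each carry one hydrogen, and the drawing places a formal positive charge on N8 and a formal negative charge on N6. The right-hand reactant `[CH:9]#[C:5]c1cccnc1` is an ethynylpyridine with C5 and C9 as its two alkyne carbons. C9 is the terminal carbon and bears a hydrogen, whereas C5 bears the pyridine ring through the ring carbon meta to the ring nitrogen. The product `c1cncc(-[c:5]2[cH:1][n:8][nH:6][cH:9]2)c1` is a neutral pyrazole that carries the pyridine ring at C5. Two bonds are new on the product side: C1-C5 joins the carbon end of the nitrile imine to the substituted alkyne carbon, and N6-C9 joins its nitrogen end to the terminal alkyne carbon. No bond between labelled atoms breaks. The former triple bonds C1-N8 and C5-C9 remain as bonds of the pyrazole ring. Both reaction energies are taken between the separate, relaxed molecules of the two sides, the reactant side's energy being taken off the product side's; the geometries, the harmonic frequencies and the energies all come from one level, B3LYP-D3(BJ)/def2-SVP in the gas phase; in this class two molecules become one. This step has an electronic reaction energy of -109.6 kcal/mol; with zero-point energy it stands at -102.5 kcal/mol: a correction of +7.1 kcal/mol. The correction is a change in zero-point energy, the energy that every vibration keeps even at absolute zero: one molecule made from two has more vibrations than the two had together. Class aside, over 22,029 computed steps in which two molecules become one, none larger than 28 non-hydrogen atoms, the corrections centre on a median of +4.5 kcal/mol, with four in five between +3.4 kcal/mol and +5.6 kcal/mol; for a similar step of a class not counted here: add 4.5 kcal/mol to its electronic reaction energy; margin 1.1 kcal/mol. That count is mostly of cycloadditions, though, and a whole class of any kind can lie outside its margin. Set apart as this class, 384 counted steps show a median correction of +5.8 kcal/mol, with +5.3 kcal/mol to +7.0 kcal/mol for four in five; this step lies over that range. With the class known, add 5.8 kcal/mol to a further step's electronic reaction energy to get the one with zero-point energy, with a margin of 1.2 kcal/mol, as far as that range reaches from the median; such a margin covers the correction alone and says nothing of how accurate either reaction energy is. On this step, by the count of molecules alone, -109.6 kcal/mol plus 4.5 kcal/mol gives -105.1 kcal/mol, 2.6 kcal/mol from the computed -102.5 kcal/mol: outside the count's margin of 1.1 kcal/mol. By the class's rule the estimate is -109.6 kcal/mol plus 5.8 kcal/mol, or -103.8 kcal/mol: a gap of 1.3 kcal/mol to the computed -102.5 kcal/mol, outside that rule's margin of 1.2 kcal/mol; of the two the class's rule lands nearer.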